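`C[C:6]#[CH:5].C[Si](C)(C)C[S:4][OH:2]>>C[Si](C)(C)C[S@@:4](/[CH:5]=[CH:6]/C)=[O:2]`

`C[C:6]#[CH:5].C1CC1[S:4][OH:2]>>C/[CH:6]=[CH:5]/[S@:4](C1CC1)=[O:2]`

Each of the two reactions drawn here, read from left to right, is a syn addition of a sulfenic acid to an alkyne over five centres, giving the vinyl sulfoxide.

One group separates the two structures: the substituent on S4 is a (trimethylsilyl)methyl group in the (trimethylsilyl)methyl member and a cyclopropyl group in the cyclopropyl member. The rest of the drawing is common to both. The alkyne is propyne in each case, with C5 as its terminal carbon and C6 as the internal carbon that carries the methyl group. In the sulfenic acid, S4 is bonded to O2, and O2 bears H2. In both members C6-H2 forms, C5-S4 forms and O2-H2 breaks. C6-C5 is drawn triple in propyne and double in the product. The varied group stands directly on S4, an atom that takes on a new bond. In the (trimethylsilyl)methyl member it is attached through a methylene carbon, which bears a silicon atom with three methyl groups. In the cyclopropyl member it is attached through a ring carbon. The cyclopropyl group is a three-membered carbon ring. Each product is a vinyl sulfoxide: S4 carries O2, now drawn with a double bond, along with the varied group and C5, while C6 carries the methyl group and the former H2.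

No structure is optimised anew for either level: the geometries are those of B3LYP-D3(BJ)/def2-SVP; all barriers here are electronic energies in the gas phase; no lower barrier is named where the two lie within 1.0 kcal/mol; the two barriers have the same kind of zero: the separated molecules.

For the (trimethylsilyl)methyl member the barrier at B3LYP-D3(BJ)/def2-SVP is 9.6 kcal/mol, for the cyclopropyl member it is 11.8 kcal/mol: the two lie 2.2 kcal/mol apart, and the (trimethylsilyl)methyl member has the lower barrier.

At ωB97M-V/def2-TZVP one finds a barrier of 15.8 kcal/mol for the (trimethylsilyl)methyl member and of 19.0 kcal/mol for the cyclopropyl member: the two lie 3.2 kcal/mol apart, and the (trimethylsilyl)methyl member has the lower barrier.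

The barriers move by +6.2 kcal/mol for the (trimethylsilyl)methyl member and by +7.2 kcal/mol for the cyclopropyl member between B3LYP-D3(BJ)/def2-SVP and ωB97M-V/def2-TZVP; taken as the cyclopropyl member's barrier less the (trimethylsilyl)methyl member's, the gap is +2.2 kcal/mol at B3LYP-D3(BJ)/def2-SVP and +3.2 kcal/mol at ωB97M-V/def2-TZVP, a move of 1.0 kcal/mol.

Among 274 counted pairs that 197 reactions of the class form, the same change of level moves a barrier by 6.2 kcal/mol in the median and a pair's gap by 0.3 kcal/mol, sizes without sign; eight of ten gaps move by 0.8 kcal/mol or less; counted over the 119 pairs whose gap is called at B3LYP-D3(BJ)/def2-SVP: the same order at ωB97M-V/def2-TZVP in 107, the other order in none, too close to call in 12; this pair is one of those counted.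

If a further pair of this class is in question, take the gap at B3LYP-D3(BJ)/def2-SVP as the estimate of the gap at ωB97M-V/def2-TZVP, usually to within 0.8 kcal/mol; against a gap's 0.3 kcal/mol, a barrier's own median move is 6.2 kcal/mol: twice as much or more; how true either level is lies outside these numbers.

With 1.0 kcal/mol, the move of this pair's gap lies beyond the allowance of 0.8 kcal/mol; the pair's order holds: the (trimethylsilyl)methyl member has the lower barrier at B3LYP-D3(BJ)/def2-SVP and at ωB97M-V/def2-TZVP.

How often such an estimate holds was counted on some computed cases of the class; for further cases it may hold less often.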